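The first thought on seeing the structures went to the three-atom molecule on the left of this step: `[N-:7]=[N+:2]=[O:9].CN(C)C(=O)[CH:3]=[CH2:4]>>CN(C)C(=O)[C@@H:3]1[N:7]=[N:2][O:9][CH2:4]1`. The step drawn here, read from left to right, is a 1,3-dipolar cycloaddition of nitrous oxide to an alkene. Partner A is `[N-:7]=[N+:2]=[O:9]`, which bears N2, N7 and O9, and partner B is `[CH2:4]=[CH:3]C(=O)N(C)C`, which bears C3 and C4. In the drawing partner A is a chain of three atoms, N7, N2 and O9, and partner B carries a dimethylamide group on C3, while C4 is a methylene end. Two bonds form, O9-C4 and N7-C3, and a five-membered ring closes from C3, N7, N2, O9 and C4. O9-N2 drops to a single bond, and C4-C3 drops to a single bond.

The forecaster reasoned that partner A was a poor dipole with both ends tightly bound. Its frontier orbitals should lie low and far from those of a simple alkene. The forecaster expected the dipole to give up its linear shape while the new bonds formed, and that loss should push the barrier up. The forecaster judged the amide a weak acceptor, and it expected only a small gain from the carbonyl group. The forecaster mistakenly argued that conjugation with the carbonyl group made C3 electrophilic, when in fact that conjugation makes the far carbon, C4, the electrophilic one. It reasoned, probably wrongly, that N7 was the more nucleophilic end of the dipole, a role that in nitrous oxide is usually given to the oxygen. On the forecaster's premises, N7-C3 should be the tighter of the two contacts at the transition state. O9 was accordingly thought to be the less reactive end, and C4 should receive it at a longer distance. The forecaster reasoned that strong bending of the dipole and a moderate energy release would place the transition state near the middle of the path.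

The optimised saddle point has a single imaginary frequency of 458i cm-1, and its reacting atoms form a ring of five atoms. Its shape is s-cis: the oxygen of the carbonyl group on C3 lies on the same side of its bond to C3 as the double bond C4-C3. In that structure the new contact at C4 shows an O9-C4 distance of 2.00 Å at the transition state. The forecast of 2.30 Å for O9-C4 turned out 0.30 Å too long. At the substituted carbon C3 the calculation finds an N7-C3 distance of 2.06 Å. The forecast of 2.05 Å for N7-C3 turned out 0.01 Å too short, which counts as a hit. The closed ring carries an O9-C4 distance of 1.45 Å at the product end of the path and an N7-C3 distance of 1.48 Å.

Now the bonds themselves. By bond order is meant the Wiberg bond order in the IAO basis, by charge the IAO charge, at B3LYP-D3(BJ)/def2-SVP. How far has each bond moved on the way to the product? The bond order of O9-C4 at the transition state, 0.38, and that of N7-C3, 0.41, are about the same. O9-C4 has covered 41% of the way to its product bond order at the transition state, and N7-C3 has covered 42% of the way to its product bond order. The bonds of the starting molecules appear at this point as O9-N2 with a bond order of 1.39, C4-C3 with a bond order of 1.46 and N7-N2 with a bond order of 2.11. For the course of the step, along the path the bonds change in one stage. On average the two forming bonds stand at 42% of their change in bond order at the transition state. On where the saddle point lies along the path, the blind forecast that the transition state would be central holds: this is a central transition state.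

Between the two partners, partner A has taken up 0.13 e of charge at the transition state, and partner B has given up 0.13 e of charge at the transition state. Of the two frontier pairings, the gap from the HOMO of partner B to the LUMO of partner A at B3LYP-D3(BJ)/def2-SVP, 6.0 eV, is smaller than the gap from the HOMO of partner A to the LUMO of partner B at B3LYP-D3(BJ)/def2-SVP, 8.3 eV.

What remains is the height of the climb. Unless something else is named, an energy here is an electronic energy at ωB97M-V/def2-TZVP on geometries from B3LYP-D3(BJ)/def2-SVP in the gas phase and a barrier is counted from the separated molecules. The step as a whole has a reaction energy that comes to -11.7 kcal/mol between the separate, relaxed molecules of the two sides, in electronic energy at ωB97M-V/def2-TZVP//B3LYP-D3(BJ)/def2-SVP in the gas phase. The climb splits into the cost of bending the partners and the attraction between them. The 33.8 kcal/mol of electronic energy to distort partner A, the 7.3 kcal/mol of electronic energy to distort partner B and the electronic interaction energy of -20.0 kcal/mol between them add up to the barrier of 21.1 kcal/mol in electronic energy above the separated molecules at B3LYP-D3(BJ)/def2-SVP in the gas phase. The electronic distortion energy of partner B at B3LYP-D3(BJ)/def2-SVP in the gas phase, 7.3 kcal/mol, is smaller than that of partner A, 33.8 kcal/mol. The calculation gives a barrier that comes to 26.0 kcal/mol above the separated molecules, in electronic energy at ωB97M-V/def2-TZVP//B3LYP-D3(BJ)/def2-SVP in the gas phase. The blind forecast of 28.0 kcal/mol for the barrier in electronic energy above the separated molecules at ωB97M-V/def2-TZVP//B3LYP-D3(BJ)/def2-SVP in the gas phase turned out 2.0 kcal/mol too high, which counts as a hit.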